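Which bonds have to be made and which broken between the named atoms of `C[C:1](Br)=[CH2:6].C[C:3](=[O:7])[O:4][OH:9]>>C[C@:1]1(Br)[CH2:6][O:9]1.C[C:3]([OH:7])=[O:4]`? The step drawn here, read from left to right, is an epoxidation of an alkene by a peracid (the Prilezhaev reaction). Three bonds form: C6-O9, C1-O9 and H9-O7. Two bonds break: O9-O4 and O9-H9. Now take the molecules in turn. On the left you have `[CH2:6]=[C:1](C)Br`, an alkene of three carbons that carries a bromine. What sits at the reacting atoms? C1 is the substituted end of the double bond, and it bears a methyl group and the bromine. C6 is a methylene end, with two hydrogens and its bond to C1. Its partner is `C[C:3](=[O:7])[O:4][OH:9]`, the peracid. Read along its chain: a methyl group stands on C3, C3 has a double bond to O7 and a single bond to O4, O4 is linked to O9, and O9 carries H9. Which atom passes to the alkene? It is O9, the outer oxygen of the peroxide link. O9-O4 breaks, O9-H9 breaks, and O9 takes up C1 and C6 in the same step. Where does H9 go? It goes to O7, the carbonyl oxygen of the peracid, and a new H9-O7 bond stands there. C6-C1 drops to a single bond. C3-O7 drops to a single bond, and O4-C3 rises to a double bond. What is new on the right? You get `C[C@:1]1(Br)[CH2:6][O:9]1`, with a three-membered ring of C1, C6 and O9, and C1 now bears four different groups, drawn in one configuration. Beside it stands `C[C:3](=[O:4])[OH:7]`, whose hydroxyl group is O7 with the former H9 and whose carbonyl oxygen is O4.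

The geometries come from B3LYP-D3(BJ)/def2-SVP; the barriers, electronic energies in the gas phase, count from the separated molecules. The barrier of this step: 30.7 kcal/mol at M06-2X/def2-TZVP; 27.5 kcal/mol at ωB97M-V/def2-TZVP; the move, -3.2 kcal/mol. Eight of ten of the 149 steps of its class computed alike show a move between -4.4 kcal/mol and -3.1 kcal/mol, with a median of -3.9 kcal/mol: this step lies inside that span. The barrier at M06-2X/def2-TZVP with the class's median added came within 0.8 kcal/mol of the barrier at ωB97M-V/def2-TZVP in eight of ten or more of these steps: allow for as much on a next step of the class. Tried on this step: 26.8 kcal/mol expected, 27.5 kcal/mol found at ωB97M-V/def2-TZVP: off by 0.7 kcal/mol, inside the allowance.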